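`CC(C)(C)S[C:6]([O:1][CH2:7][CH:8]=[CH2:2])=[S:4]`

Notes for later, on one saddle point and the several numbers that get called its barrier. Start with the drawing. C6 carries three heteroatoms: S4 on a double bond, O1 on a single bond, and a sulfur that bears the tert-butyl group. O1 holds an allyl chain, with the methylene C7 on oxygen, then C8, then the terminal methylene C2 at the far end of the double bond. The reaction as drawn: `CC(C)(C)S[C:6]([O:1][CH2:7][CH:8]=[CH2:2])=[S:4]>>CC(C)(C)S[C:6](=[O:1])[S:4][CH2:2][CH:8]=[CH2:7]`. The step drawn here, read from left to right, is a concerted [3,3] rearrangement of an O-allylic thiono compound to the S-allylic thiolo compound. Comparing the two sides, S4-C2 forms and O1-C7 breaks. C6-O1 rises to a double bond, and S4-C6 drops to a single bond. C7-C8 rises to a double bond, and C8-C2 drops to a single bond. The tert-butyl sulfur stays bonded to C6 on both sides. At the transition state the reacting atoms form a ring of six atoms, and its shape is a boat.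

So what is open? How high is this saddle point above the reactant? And where does it stand once each thermal term comes in?

Now the baseline. The level here is ωB97M-V/def2-TZVP//B3LYP-D3(BJ)/def2-SVP in the gas phase and the kind of energy electronic energy, save where another is named; a barrier is measured from the reactant at its lowest located minimum. The climb to the saddle point is a barrier in electronic energy above the reactant at its lowest located minimum at ωB97M-V/def2-TZVP//B3LYP-D3(BJ)/def2-SVP in the gas phase that comes to 30.1 kcal/mol.

Zero-point energy is the opening correction, and with it the step has a barrier in electronic energy with zero-point energy above the reactant at its lowest located minimum at ωB97M-V/def2-TZVP//B3LYP-D3(BJ)/def2-SVP in the gas phase that comes to 28.8 kcal/mol. The same comparison on the geometry level runs like this: at B3LYP-D3(BJ)/def2-SVP in the gas phase, electronic energy with zero-point energy in place of electronic energy lowers the barrier, counted from the reactant at its lowest located minimum, by 1.3 kcal/mol.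

Then enthalpy. The enthalpy of activation is the enthalpy of the transition state minus that of the reactant, both taken at the chosen temperature and pressure. For this rearrangement the calculation has a barrier in enthalpy above the reactant at its lowest located minimum at ωB97M-V/def2-TZVP//B3LYP-D3(BJ)/def2-SVP in the gas phase that comes to 28.5 kcal/mol. At B3LYP-D3(BJ)/def2-SVP in the gas phase, enthalpy in place of electronic energy lowers the barrier, counted from the reactant at its lowest located minimum, by 1.6 kcal/mol.

Free energy comes after that, and the step stands at a barrier in free energy (harmonic, 1 atm) above the reactant at its lowest located minimum at ωB97M-V/def2-TZVP//B3LYP-D3(BJ)/def2-SVP in the gas phase that comes to 29.6 kcal/mol. At B3LYP-D3(BJ)/def2-SVP in the gas phase, free energy (harmonic, 1 atm) in place of electronic energy moves the barrier, counted from the reactant at its lowest located minimum, by 0.5 kcal/mol, which counts as about the same.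

What about the low modes? Their treatment gives a barrier in free energy (low modes after Grimme, 1 atm) above the reactant at its lowest located minimum at ωB97M-V/def2-TZVP//B3LYP-D3(BJ)/def2-SVP in the gas phase that comes to 29.4 kcal/mol. At B3LYP-D3(BJ)/def2-SVP in the gas phase, free energy (low modes after Grimme, 1 atm) in place of electronic energy moves the barrier, counted from the reactant at its lowest located minimum, by 0.7 kcal/mol, which counts as about the same.

The standard state is the remaining choice. The harmonic treatment now has a barrier in free energy (harmonic, 1 M) above the reactant at its lowest located minimum at ωB97M-V/def2-TZVP//B3LYP-D3(BJ)/def2-SVP in the gas phase that comes to 29.6 kcal/mol. The other treatment has a barrier in free energy (low modes after Grimme, 1 M) above the reactant at its lowest located minimum at ωB97M-V/def2-TZVP//B3LYP-D3(BJ)/def2-SVP in the gas phase that comes to 29.4 kcal/mol.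

And where does the step lead? The path shows a reaction energy of -15.4 kcal/mol in electronic energy between the minima at the two ends of the path at B3LYP-D3(BJ)/def2-SVP in the gas phase. The step shows a reaction energy of -17.0 kcal/mol in electronic energy between the minima at the two ends of the path at ωB97M-V/def2-TZVP//B3LYP-D3(BJ)/def2-SVP in the gas phase.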